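`C/[N:7]=[C:1](\c1ccccc1F)[O:4][c:2]1ccccc1`

C2-N7 and C2-O4: those are the two bonds to keep your eye on, one to be made and one to be broken, in the reaction as drawn: `C/[N:7]=[C:1](\c1ccccc1F)[O:4][c:2]1ccccc1>>C[N:7]([C:1](c1ccccc1F)=[O:4])[c:2]1ccccc1`. The step drawn here, read from left to right, is a Chapman rearrangement.

Start with the left side. What do you have there? An imidate, and its central carbon, C1, carries three things: a double bond to N7, a single bond to O4, and a benzene ring with a fluorine on the ring carbon next to the one attached to C1. N7 has two neighbours, C1 and the carbon of a methyl group. O4 also has two neighbours, C1 and C2. And what is C2? It is the carbon of an unsubstituted phenyl ring that bears the oxygen.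

Now, where does that phenyl ring end up? It leaves O4 and arrives at N7, two atoms that share C1 as a neighbour. So C2-O4 breaks and C2-N7 forms, and C2 stays in its ring. What happens at C1 meanwhile? O4-C1 rises to a double bond, and C1-N7 drops to a single bond. The fluorinated ring stays on C1, and the methyl group stays on N7. How many rings are made or lost? None: the same two benzene rings stand on both sides of the arrow.

The product is a tertiary amide. N7 now bears three carbons, C1, C2 and the methyl carbon, and O4 is the carbonyl oxygen on C1.

The geometries come from B3LYP-D3(BJ)/def2-SVP; the barriers, electronic energies in the gas phase, count from the reactant at its lowest located minimum. The barrier of this step: 40.2 kcal/mol at B3LYP-D3(BJ)/def2-SVP; 40.5 kcal/mol at B3LYP-D3(BJ)/def2-TZVP; the move, +0.3 kcal/mol. That move has a median of -0.5 kcal/mol in its class (102 steps computed alike) and runs from -1.8 kcal/mol to +0.1 kcal/mol in eight of ten: this step lies over the upper end of that span. The class's median move, -0.5 kcal/mol, is small: what counts on a next step of this class computed alike is the allowance: the barrier at B3LYP-D3(BJ)/def2-SVP with the median added came within 1.3 kcal/mol of the barrier at B3LYP-D3(BJ)/def2-TZVP in eight of ten or more of these steps. Held against this step: the sum, 39.7 kcal/mol, lies 0.8 kcal/mol from the barrier at B3LYP-D3(BJ)/def2-TZVP, 40.5 kcal/mol: inside the allowance.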